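Of the two new bonds that close this ring, which has come further by the time the system reaches the saddle point? Look at the drawing: `CC(C)/[CH:2]=[S+:3]/[O-:4].CO/[CH:5]=[CH:9]/C>>CO[C@H:5]1[O:4][S:3][C@H:2](C(C)C)[C@@H:9]1C`. The step drawn here, read from left to right, is a 1,3-dipolar cycloaddition of a sulfine (a thiocarbonyl oxide) to an alkene. This sulfine has two forms, and this step starts from the one with the larger group on carbon across from the oxygen; its barrier and reaction energy count from that form alone. Keep the names in mind: partner A is `CC(C)/[CH:2]=[S+:3]/[O-:4]`, which bears C2, S3 and O4, and partner B is `C/[CH:9]=[CH:5]/OC`, which bears C5 and C9.

What do you see on the reacting atoms? C2 carries an isopropyl group and a hydrogen and is double-bonded to S3. S3 holds O4, with a formal plus on sulfur and a formal minus on oxygen. On the other molecule, C5 carries a methoxy group, C9 carries a methyl group, and a double bond joins the two.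

Which bonds have to form? Two: C2-C9 and O4-C5. C2-S3 drops to a single bond, C9-C5 drops to a single bond, and the drawing shows nothing breaking outright. So a ring of five atoms closes, holding C2, S3, O4, C5 and C9. That leaves you with open questions. Do the two new bonds grow in step, or does one run ahead? Is there an intermediate on the way? Which partner hands charge to the other?

Go to the transition state, which is endo, with the methyl group as the reference. The optimised structure has C2-C9 at 2.17 Å and O4-C5 at 2.39 Å at the transition state. For scale, the path ends with C2-C9 measuring 1.54 Å at the product end of the path and O4-C5 measuring 1.41 Å.

How far has each bond come? For what comes next, the bond orders are of Wiberg's kind, in the IAO basis and the charges are IAO charges, at B3LYP-D3(BJ)/def2-SVP. C2-C9 has made 40% of its change in bond order at the transition state, and O4-C5 has made 21% of its change in bond order. Along the path O4-C5 lags behind C2-C9. On average the two forming bonds stand at 31% of their change in bond order at the transition state, and this is an early transition state. And the two drawn double bonds? The saddle point has a C2-S3 bond order of 1.29 at the transition state and a C9-C5 bond order of 1.45.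

An intermediate? The path runs in one stage.

Now the charge. Partner B has given up 0.21 e of charge at the transition state, and partner A has taken up 0.21 e of charge at the transition state.

How high is the climb? Here the level is ωB97M-V/def2-TZVP//B3LYP-D3(BJ)/def2-SVP in the gas phase, energies are told in electronic energy and a barrier is measured from the complex of the two partners, save where something else is named. The calculation gives a 20.0 kcal/mol barrier at ωB97M-V/def2-TZVP//B3LYP-D3(BJ)/def2-SVP in the gas phase, in electronic energy, above the complex of the two partners. Bending each partner into its shape at the saddle point has a price as well: the electronic distortion energy of partner B at B3LYP-D3(BJ)/def2-SVP in the gas phase, 9.9 kcal/mol, is smaller than that of partner A, 14.1 kcal/mol.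

Where does the step end? The five-membered ring stands at a -36.0 kcal/mol reaction energy at ωB97M-V/def2-TZVP//B3LYP-D3(BJ)/def2-SVP in the gas phase, in electronic energy, between the minima at the two ends of the path.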